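Look with me at what sits on the reacting atoms in `C/[N:8]=[CH:4]/[O:5][C:1](=O)C1CC1>>C[N:8]([CH:4]=[O:5])[C:1](=O)C1CC1`. The step drawn here, read from left to right, is a Mumm rearrangement. What is the reactant? Its N8 carries a methyl group and is double-bonded to C4, a carbon with one hydrogen. C4 also holds O5, and O5 is tied to C1, the carbon of an acyl group whose other neighbours are a carbonyl oxygen and a cyclopropyl group. Which bonds change? N8-C1 forms and O5-C1 breaks. C4-O5 rises to a double bond, and C4-N8 drops to a single bond. What do you have in the product? You have N8 bearing the methyl group, a formyl group made up of C4 and O5, and a cyclopropanecarbonyl group with C1 as its carbonyl carbon. The structures are the gas-phase ones throughout, and a solvent model is laid on them in single-point calculations; all barriers rest on electronic energies from B3LYP-D3(BJ)/def2-SVP; every barrier is taken from the reactant at its lowest located minimum. The barrier of this step is 20.2 kcal/mol in a conductor-like polarizable continuum model of acetonitrile, 19.8 kcal/mol in the SMD (solvation model based on density) continuum model of acetonitrile, a shift of -0.4 kcal/mol with the change of model. Looking at all 155 counted steps of this class, the shifts centre on a median of -0.5 kcal/mol, with eight of ten inside -0.8 kcal/mol to -0.3 kcal/mol; this step is one of the counted; it lies within that span. Turning to a further step of this class, take 0.5 kcal/mol off its barrier in the conductor-like model of acetonitrile to estimate the one in the SMD model of acetonitrile, plus or minus 0.3 kcal/mol, the farthest that the span runs from its median; the margin is as wide as the shift scatters in the class and says nothing of a model's accuracy; with 0.3 kcal/mol of margin on 0.5 kcal/mol, eight cases of ten share the sign of the shift, while its size runs from -0.8 kcal/mol to -0.3 kcal/mol. Worked through for this step, 20.2 kcal/mol less 0.5 kcal/mol equals 19.7 kcal/mol, beside 19.8 kcal/mol computed in the SMD model of acetonitrile, so that 0.1 kcal/mol lies between the two, inside the margin; without the 0.5 kcal/mol of the rule the gap is 0.4 kcal/mol.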